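Start with what you can read off the drawing, and ask which groups sit on or next to the reacting atoms: `Fc1c(F)c(F)c(C[S:4][O:2][CH2:8][C:3]#[CH:1])c(F)c1F>>Fc1c(F)c(F)c(C[S@@:4]([CH:1]=[C:3]=[CH2:8])=[O:2])c(F)c1F`. As drawn, from left to right, this step is a [2,3]-sigmatropic rearrangement of a propargylic sulfenate to an allenyl sulfoxide. What sits on sulfur in the reactant? S4 has two neighbours, O2 and a benzylic methylene group, and that methylene group carries a benzene ring with five fluorine atoms. The ring stands one carbon away from S4, and none of its bonds is among those that change. Now go the other way from S4. O2 links S4 to C8, a methylene carbon, and C8 is joined to C3, the inner carbon of a terminal alkyne. C1 is the outer carbon of that alkyne and carries one hydrogen. Which atoms take part, then? Five of them: S4, O2, C8, C3 and C1, a chain with sulfur at one end and the alkyne's outer carbon at the other. Which bonds change? C1-S4 forms, joining the two ends of that chain, and C8-O2 breaks. At the saddle point the reacting atoms form a ring of five atoms. Three further bonds change their order: O2-S4 rises to a double bond, C3-C8 rises to a double bond, and the triple bond C1-C3 drops to a double bond. What is new in the product? S4 now bears a doubly bonded O2 and an allene chain through C1, with C8 as its methylene end, and the drawing gives S4 a defined configuration. Both barriers are electronic energies in the gas phase, counted from the reactant at its lowest located minimum, on geometries from B3LYP-D3(BJ)/def2-SVP. 23.0 kcal/mol at B3LYP/def2-SVP, 21.0 kcal/mol at B3LYP-D3(BJ)/def2-SVP: this step's barrier moves by -2.0 kcal/mol between the two. Among the 42 steps of its class computed alike the median move is -2.3 kcal/mol; between -4.0 kcal/mol and -0.5 kcal/mol lie eight of ten: this step lies inside that span. Add the class's median to a barrier at B3LYP/def2-SVP: in eight of ten or more of these steps the sum lay within 1.8 kcal/mol of the barrier at B3LYP-D3(BJ)/def2-SVP; on a next step of the class allow for as much. On this step itself 23.0 kcal/mol with the median added gives 20.7 kcal/mol, 0.3 kcal/mol from the 21.0 kcal/mol at B3LYP-D3(BJ)/def2-SVP: within that allowance; taken as it is, the barrier at B3LYP/def2-SVP misses that at B3LYP-D3(BJ)/def2-SVP by 2.0 kcal/mol; this step is one of the 42 steps counted.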